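The drawn reaction is `N(/OC(/[CH:7]=[CH:4]/c1ccccc1)=O)=C(\c1sccn1)C.[CH:2]1=[CH:1][CH:9]=[CH:6]C1.c1ccccc1Nc1c(Nc2ccccc2)c(=O)c1=O>>[C@@H:6]12[CH:9]=[CH:1][C@H:2]([C@@H:7]([C@H:4]2c2ccccc2)C(O/N=C(\C)c2nccs2)=O)C1.N(c1ccccc1)c1c(Nc2ccccc2)c(=O)c1=O`. Read left to right, the step is a Diels-Alder reaction of an unsaturated carbonyl compound with a squaramide beside it. In the substrate, C7 carries the ester carbonyl, C4 carries the phenyl group, and a double bond joins the two. In the cyclopentadiene, a methylene group links C6 and C2, while double bonds join C6 to C9 and C1 to C2. The diphenylsquaramide stands unchanged on both sides as drawn.

Which bonds differ in the product? C4-C6 and C7-C2 are new bonds. C7-C4, C6-C9 and C1-C2 each drop to a single bond, and C9-C1 becomes double.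

How high should the barrier be? The forecaster was given the drawings, the bonds that change, the method and what was asked, but no number. The forecaster reasoned that the two nitrogen-hydrogen groups of the diphenylsquaramide would bind the ester carbonyl and make the alkene more electron-poor. The forecaster judged that the oxime ester would be a somewhat better acceptor than a simple alkyl ester. The phenyl group on C4 was thought to work the other way. The forecaster reasoned that its conjugation with the alkene would be partly lost at the saddle point. The binding should lower the barrier. The forecaster argued that contacts among the three molecules might weaken toward the transition state and offset part of that gain.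

Which new bond should be shorter at the transition state? The forecaster reasoned that the activated carbonyl would make C4 the electrophilic terminus. The diene was expected to attack there, and negative charge should build toward C7 and the carbonyl. The forecaster expected a shorter C4-C6 bond and a longer C7-C2 bond. The phenyl group on C4 should moderate that difference but should not reverse it.

A neural network potential named OrbMol v2 produced both energies and geometries. The potential approximates ωB97M-V with def2-TZVPD. A small network trained on like steps at the potential's target DFT level corrected geometries and energies alike. Numbers mean gas-phase electronic energy, counted from the starting minimum; at the reactant end the molecules lie together as a single complex.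

What does the step cost? The step carries an 18.6 kcal/mol barrier. The blind guess of 16.0 kcal/mol for the barrier lay 2.6 kcal/mol too low. One conformer and arrangement of the partners was followed, and a lower one may exist.

And its energy balance? The calculation gives an energy of reaction of -20.1 kcal/mol between the minima at either end, where the products remain together as one complex.

How far have the bonds changed at the saddle point? The Wiberg bond orders stem from GFN2-xTB. The two new bonds show a bond order of 0.39 for C4-C6 at the saddle and a bond order of 0.26 for C7-C2. The alkene of the substrate shows a bond order of 1.39 for C7-C4. The diene unit shows a bond order of 1.41 for C6-C9, a bond order of 1.42 for C9-C1 and a bond order of 1.47 for C1-C2.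

What are the lengths of the new bonds? The product has C4-C6 measuring 1.57 Å in the path's last minimum and a C7-C2 distance of 1.57 Å at the end of the path. The optimised saddle point shows C4-C6 measuring 2.09 Å. The guess of 2.12 Å for C4-C6 turned out 0.03 Å too long. The other new bond stands at a C7-C2 distance of 2.30 Å in the transition structure. The forecast of 2.45 Å for C7-C2 lay 0.15 Å too long. A hydrogen bond that is not drawn joins a hydrogen on nitrogen of the diphenylsquaramide to a carbonyl oxygen (two bonds from C7) at all three points. A hydrogen bond that is not drawn joins another hydrogen on nitrogen of the diphenylsquaramide to a carbonyl oxygen (two bonds from C7) at all three points. The carbonyl group on the alkene lies under the diene (endo), and the other approach is not told here.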